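Student: How close can someone get to the transition state of this step from the drawn structures alone?

Tutor: Let us start with what the forecaster could see. It had the structures, the bonds that change, the level, the medium and the question, and it saw no number of the calculation.

Read the drawing with me: `C[CH:1]=[N+:4]=[N-:3].Fc1cc(F)cc(C[C:5]#[CH:9])c1>>C[C@@H:1]1[N:4]=[N:3][CH:9]=[C:5]1Cc1cc(F)cc(F)c1`. The step drawn here, read from left to right, is a 1,3-dipolar cycloaddition of a diazo compound to an alkyne. Partner A is `C[CH:1]=[N+:4]=[N-:3]`, which bears C1, N3 and N4, and partner B is `[CH:9]#[C:5]Cc1cc(F)cc(F)c1`, which bears C5 and C9.

On one side, C1 carries a methyl group and a hydrogen, and it is bonded to N4, which is bonded to the terminal N3. On the other side, C5 carries a methylene joined to a ring with two fluorines, and C9 is the end of the triple bond with its hydrogen. Two bonds form, C1-C5 and N3-C9, so a five-membered ring closes through C1, N4, N3, C9 and C5. In the drawn product N4 and N3 are joined by a double bond, C5 and C9 by another, C1-N4 has dropped from a double to a single bond, and C1 is a stereocentre carrying the methyl group.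

Now follow the reasoning from those structures. The forecaster reasoned that the methyl group on C1 would raise the occupied frontier orbital of partner A, and that partner A should donate into the alkyne. It reasoned that the methylene would insulate the fluorinated ring, so that partner B should act as an unactivated alkyne. The forecaster concluded that the barrier would lie above those of activated partners. The forecaster expected C1-C5 to be the shorter forming bond at the transition state, and it reasoned that N3-C9 would stay longer because the terminal nitrogen should be the weaker partner. The forecaster judged that the transition state would be central, with both partners bent toward each other and neither bond close to its final length.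

Now to the calculation, one item at a time. One convention runs through what comes next: unless something else is named, an energy here is an electronic energy with zero-point energy at ωB97M-V/def2-TZVP on geometries from B3LYP-D3(BJ)/def2-SVP in the gas phase and a barrier is counted from the complex of the two partners.

How high is the climb to the saddle point? The calculation gives a barrier that comes to 19.4 kcal/mol above the complex of the two partners, in electronic energy with zero-point energy at ωB97M-V/def2-TZVP//B3LYP-D3(BJ)/def2-SVP in the gas phase. The blind forecast of 13.5 kcal/mol for the barrier in electronic energy with zero-point energy above the complex of the two partners at ωB97M-V/def2-TZVP//B3LYP-D3(BJ)/def2-SVP in the gas phase turned out 5.9 kcal/mol too low. The ring closure comes with a -49.6 kcal/mol reaction energy between the minima at the two ends of the path, in electronic energy with zero-point energy at ωB97M-V/def2-TZVP//B3LYP-D3(BJ)/def2-SVP in the gas phase.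

What does the path look like? Along the path the bonds change in one stage. Its saddle point carries a single imaginary frequency of 464i cm-1. Of the stretching of the two forming bonds in the imaginary mode, C1-C5 makes up 63%.

Now look at the two new bonds in that structure. The optimised geometry has a C1-C5 distance of 2.27 Å at the transition state. The forecast of 2.30 Å for C1-C5 turned out 0.03 Å too long, which counts as a hit. For the partner bond the computed value is an N3-C9 distance of 2.31 Å. The forecast of 2.42 Å for N3-C9 turned out 0.11 Å too long, which counts as a hit. Set those beside the finished ring: the path arrives at a C1-C5 distance of 1.50 Å at the product end of the path and an N3-C9 distance of 1.43 Å.

A second convention applies from here on: bond orders are Wiberg bond orders in the IAO basis and charges are IAO charges, at B3LYP-D3(BJ)/def2-SVP. At the saddle point the forming bonds show a C1-C5 bond order of 0.29 at the transition state and an N3-C9 bond order of 0.26. The bonds inside the partners show a C1-N4 bond order of 1.30, a C5-C9 bond order of 2.57 and an N4-N3 bond order of 2.29. Counted as progress, C1-C5 has made 29% of its change in bond order, and N3-C9 has made 24% of its change in bond order. The calculation also assigns a synchronicity of 0.89 at the transition state. On average the two forming bonds stand at 27% of their change in bond order at the transition state. The blind forecast that the transition state would be central does not hold: the transition state is early.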